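The forecaster's first thought on seeing `N(=C(N)N)C(c1nc(N(C)C)[c:1]([Cl:3])nc1N)=O.[O-:2][c:9]1ccccc1>>N(C(=O)c1nc([c:1](nc1N)[O:2][c:9]1ccccc1)N(C)C)=C(N)N.[Cl-:3]` was that the ring nitrogen next to C1 could take up negative charge, and that the acyl group para to C1 could also spread charge from a forming adduct. The step is an attack by an anion on a halogen-bearing aromatic carbon. As drawn, C1-O2 forms and C1-Cl3 breaks, and C9 of the phenoxide stays bonded to O2. Against this charge uptake, the forecaster reasoned that the dimethylamino and amino groups would push electron density into the ring. The forecaster expected a single concerted displacement in the gas phase and at most a very shallow adduct. It reasoned that chloride would be a fairly poor leaving group for so delocalized and weak a nucleophile. Both bonds should then be partly made or broken at the transition state. The forecaster judged phenoxide to be a soft, stabilized anion and the donor-rich ring to be a moderate electrophile. The transition state should therefore lie late with respect to the oxygen, and C1-O2 should be well developed. C1-Cl3 should be clearly stretched from its normal length, since chloride should begin to leave as C1 pyramidalizes. For the barrier, the forecaster assumed that the anion would be held at first by weak contacts and ion-dipole attraction. It reasoned that some of that binding must be given up to reach C1, and that the ring donors would add to the cost. The para acyl group and the ring nitrogens should reduce that cost.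

The calculation takes up these questions in turn, energy first. A neural network potential named OrbMol v2 produced both geometries and energies. Throughout, numbers mean gas-phase electronic energy, measured from the complex of the two partners. The step has a 6.4 kcal/mol barrier. The blind forecast of 22.0 kcal/mol for the barrier came out 15.6 kcal/mol too high. For the overall balance of the step, the calculation yields a reaction energy that comes to -44.1 kcal/mol between the path's two minima, where the products lie together as one complex. GFN2-xTB gave charges and Wiberg bond orders. The next question is how far each bond has changed. The two bonds at C1 appear as C1-O2 with a bond order of 0.37 at the saddle and C1-Cl3 with a bond order of 0.90. The bond from O2 to the phenyl ring appears as C9-O2 with a bond order of 1.21. The oxygen side shows C1-O2 at 1.37 Å in the path's last minimum against a C1-O2 distance of 1.91 Å in the transition structure. The forecast of 1.82 Å for C1-O2 was 0.09 Å too short. The chlorine side shows a C1-Cl3 separation of 1.74 Å at the path's reactant end against a C1-Cl3 distance of 1.77 Å at the saddle point. The guess of 2.10 Å for C1-Cl3 lay 0.33 Å too long. A single arrangement and conformer of the partners was followed, and a lower one may exist. The potential was built to copy ωB97M-V with def2-TZVPD. The energy of the saddle point was lowered by three tenths of a kcal/mol, a shift fitted to DFT on similar steps.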